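`[CH2:4]=[N+:9]=[N-:7].COC[C:5]#[N:6]`

C4 in `[CH2:4]=[N+:9]=[N-:7]` carries two hydrogens and no other group, and C5 in `COC[C:5]#[N:6]` is the cyano carbon, bonded to a methylene that bears a methoxy group. The right side is one molecule, `COC[C:5]1=[N:6][N:7]=[N:9][CH2:4]1`. As drawn, from left to right, this step is a 1,3-dipolar cycloaddition of a diazo compound to a cyano group. In the diazo compound, C4 is a methylene end double-bonded to N9, which bears the formal plus charge, and N9 is double-bonded to N7, which bears the formal minus charge. In the other reactant, N6 is the cyano nitrogen, triple-bonded to C5, and the ether oxygen stands two bonds from C5. The product is a five-membered ring of C4, C5, N6, N7 and N9, with its three nitrogens in a row and no formal charges. C4-C5 and N7-N6 are the new bonds. No bond breaks as drawn: C4-N9 drops to a single bond, and C5-N6 drops to a double bond. The comparison is of electronic energies in the gas phase; both levels are run on one set of geometries, from B3LYP-D3(BJ)/def2-SVP; a reaction energy is the difference between the separate, relaxed molecules of the two sides. From B3LYP-D3(BJ)/def2-SVP to ωB97M-V/def2-TZVP this step's reaction energy goes from -13.8 kcal/mol to -17.0 kcal/mol: the reaction energy shifts by -3.2 kcal/mol. For this class (64 counted steps), the same change of level shifts the reaction energy by -2.8 kcal/mol in the median, by -4.2 kcal/mol to -0.3 kcal/mol in eight of ten; this step is among those counted and lies inside that span. As to a further step of the class, its reaction energy at B3LYP-D3(BJ)/def2-SVP less 2.8 kcal/mol stands for the one at ωB97M-V/def2-TZVP, give or take 2.5 kcal/mol (how far that span reaches from its median); that margin is on the change of level alone; 2.5 kcal/mol of margin on a median of 2.8 kcal/mol is more than half: what carries to a further step is the direction of the shift more than its size. For this step the rule yields -13.8 kcal/mol less 2.8 kcal/mol, that is -16.6 kcal/mol; at ωB97M-V/def2-TZVP the calculation gives -17.0 kcal/mol, a gap of 0.4 kcal/mol, inside the margin; taken over unchanged, the value at B3LYP-D3(BJ)/def2-SVP would lie 3.2 kcal/mol from the one at ωB97M-V/def2-TZVP.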